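`[CH2:3]=[N+:7]=[N-:4].C[C:5]([N+](=O)[O-])=[CH2:9]>>C[C:5]1([N+](=O)[O-])[CH2:3][N:7]=[N:4][CH2:9]1`

`[CH2:3]=[N+:7]=[N-:4].CC(=O)N[C:5](C)=[CH2:9]>>CC(=O)N[C:5]1(C)[CH2:3][N:7]=[N:4][CH2:9]1`

Read from left to right, both reactions drawn here are of one class: each is a 1,3-dipolar cycloaddition of a diazo compound to an alkene.

The one change between the two structures is the group on C5: the nitro member has a nitro group there and the acetamido member an acetamido group, each bound to C5 through a nitrogen atom. The rest of the drawing is common to both reactions. One molecule in each is diazomethane, a chain of three atoms: the carbon C3, the central nitrogen N7 with a formal positive charge, and the terminal nitrogen N4 with a formal negative charge. The other molecule is an alkene with the double bond C5-C9, in which C9 is a methylene end and C5 also bears a methyl group. Two bonds form in the step as drawn: C3-C5 and N4-C9. No bond breaks; C3-N7 drops to a single bond, and C5-C9 drops to a single bond. The varied group sits directly on a reacting atom: C5 gains the new bond to C3. Each product is a five-membered ring of C5, C3, N7, N4 and C9, with a double bond between N7 and N4. In that ring C5 carries the methyl group and the nitro group in the nitro member, the methyl group and the acetamido group in the acetamido member.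

Both kinds of energy are computed on one set of geometries, optimised at B3LYP-D3(BJ)/def2-SVP, with the harmonic frequencies from there; all barriers here come from one level, B3LYP-D3(BJ)/def2-SVP, in the gas phase; at 1.0 kcal/mol or less a gap counts as too close to call; the zero of both barriers is the separated molecules; the free energies are for 298.15 K, each molecule taken as an ideal gas at 1 atm; two freely moving molecules have become one body at the saddle point, which trades translation and rotation for vibration, and the free energy counts this trade where the electronic energy does not.

The barriers in electronic energy are 9.6 kcal/mol for the nitro member and 15.1 kcal/mol for the acetamido member: the two lie 5.5 kcal/mol apart, and the nitro member has the lower barrier.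

For the nitro member the barrier in free energy is 23.7 kcal/mol, for the acetamido member it is 29.5 kcal/mol; between the two lies a gap of 5.8 kcal/mol, the nitro member being the lower.

The change from electronic energy to free energy moves the nitro member's barrier by +14.1 kcal/mol and the acetamido member's by +14.4 kcal/mol; the gap between the two, counted as the acetamido member's barrier less the nitro member's, changes from +5.5 kcal/mol to +5.8 kcal/mol, by 0.3 kcal/mol.

Among 124 counted pairs that 143 reactions of the class form, a barrier's move has a median size of 13.7 kcal/mol, a gap's move one of 0.5 kcal/mol, and eight of ten gaps move by no more than 1.0 kcal/mol; where the gap is called in electronic energy, in 103 pairs, the order holds in free energy in 100, turns in none and is too close to call in 3; this pair is one of those counted.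

Where a further pair of the class comes in, carry the gap over from electronic energy to free energy unchanged and allow 1.0 kcal/mol, which covers eight cases of ten; against a gap's 0.5 kcal/mol, a barrier's own median move is 13.7 kcal/mol: twice as much or more; how true the harmonic treatment is lies outside these numbers.

With 0.3 kcal/mol, the move of this pair's gap lies within the allowance of 1.0 kcal/mol; the order of the two holds, with the nitro member the lower in electronic energy as in free energy.

How often such an estimate holds was counted on some computed cases of the class; for further cases it may hold less often.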